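Student: How close can one get to the barrier and the transition-state geometry of this ring opening from the drawn structures alone?

The forecaster could see the two structures, the bonds that change and the kind of calculation asked for; it could see no energy, no length and no bond order. The reactant `O[c:2]1[n:6][cH:4][cH:9][nH:7]1` is a five-membered ring in which C2 bears a hydroxyl group and stands between N6 and N7, while C4 and C9 make up the back of the ring. The product `O[C+:2]([N:6]=[C:4]=[CH2:9])[NH-:7]` is an open chain. On the way C9-N7 breaks, C4-H4 breaks and C9-H4 forms, so H4 moves from one carbon to its neighbour and C9 ends as a methylene end.

The forecaster reasoned that the ring's stabilization would be destroyed and that a strong ring bond between carbon and nitrogen would have to be given up. It reasoned, mistakenly, that the charge-separated chain should get only limited help from the lone pairs next to the positive carbon; in fact a lone pair on N7 forms a π bond to C2 and cancels the drawn charges. The forecaster judged the shift of a hydrogen between neighbouring carbons to be demanding, since the hydrogen would have to pass through a bridging position while the chain straightens. The barrier was expected to be enormous for these reasons. The forecaster concluded that the saddle point should lie late, and it pictured the ring bond as almost gone there. It expected H4 to bridge the two carbons and to stand closer to C9 than to C4.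

Now the geometry that the calculation gives. The saddle point shows lengths of 1.60 Å for C9-H4 and 1.19 Å for C4-H4 and 2.92 Å for C9-N7 at the transition state, and it has a single imaginary frequency of 545i cm-1. For reference, the calculation gives C4-H4 measuring 1.09 Å at the reactant end of the path and C9-N7 measuring 1.39 Å. To say how far each bond has come, a definition is needed: by bond order is meant the Wiberg bond order in the IAO basis, by charge the IAO charge, at B3LYP-D3(BJ)/def2-SVP. On that scale C9-N7 has covered 92% of the way to its product bond order at the transition state, while C9-H4 has covered 27% of the way to its product bond order and C4-H4 has covered 33% of the way to its product bond order. As for the sequence, along the path C9-N7 changes before C9-H4, and along the path C4-H4 lags behind C9-N7. On average the three forming and breaking bonds stand at 51% of their change in bond order at the transition state. In the motion across the saddle, C9-H4 makes up 85% of the stretching of the three forming and breaking bonds in the imaginary mode.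

Next the height of the climb, with its convention: energies are given in electronic energy at ωB97M-V/def2-TZVP//B3LYP-D3(BJ)/def2-SVP in the gas phase, unless something else is named, and a barrier is counted from the minimum at the reactant end of the path. The calculation gives a barrier of 97.1 kcal/mol in electronic energy above the minimum at the reactant end of the path at ωB97M-V/def2-TZVP//B3LYP-D3(BJ)/def2-SVP in the gas phase.

That leaves the verdicts, item by item. On the barrier: the blind forecast of 97.0 kcal/mol for the barrier in electronic energy above the minimum at the reactant end of the path at ωB97M-V/def2-TZVP//B3LYP-D3(BJ)/def2-SVP in the gas phase came out 0.1 kcal/mol too low, which counts as a hit. On the place of the saddle point along the path: the blind forecast that the transition state would be late does not hold: this is a central transition state. On the forming bond to hydrogen: the blind forecast of 1.27 Å for C9-H4 at the transition state came out 0.33 Å too short. On the breaking bond to hydrogen: the forecast of 1.40 Å for C4-H4 came out 0.21 Å too long.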